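How high is the barrier of this step, and what does its transition state look like: `FC(F)[C:9]1=[C:8](Cl)[C:6](=[O:4])[C:5](=[O:10])[O:3]1>>[O+:10]#[C-:5].FC(F)[C:9](=[O:3])[C:8](Cl)=[C:6]=[O:4]`?

Let us begin with what the forecaster could see, and what not. It could see the drawn structures and the bonds that change, and it could see no number of the calculation. Here is what the drawing offers. The ring of `[O:10]=[C:5]1[O:3][C:9](C(F)F)=[C:8](Cl)[C:6]1=[O:4]` has five atoms: O3, C5, C6, C8 and C9. C5 carries O10 and is bonded to O3 and C6. C6 carries O4, C8 bears the chlorine, and C9 bears the difluoromethyl group. O3-C5 and C5-C6 break. C5 leaves with O10 as `[C-]#[O+]`, and the rest of the ring opens to `[O:4]=[C:6]=[C:8](Cl)[C:9](=[O:3])C(F)F`. O3-C9 rises to a double bond, C6-C8 rises to a double bond, C5-O10 rises to a triple bond, and C8-C9 drops to a single bond.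

As drawn, from left to right, this step is a loss of carbon monoxide from a furan-2,3-dione to an alpha-oxoketene.

The forecaster thought that carbon monoxide would be a very good leaving group. It expected the chlorine on C8 and the difluoromethyl group on C9 to have a small effect on the barrier, because both would be remote from the breaking bonds. Next, the forecaster guessed a figure for the barrier. The forecaster reasoned that O3-C5 would be the weaker of the two breaking bonds because O3 already donated into C5, but that reasoning is mistaken, since such donation strengthens O3-C5. It expected O3-C5 to stretch further than C5-C6 at the saddle point, with both bonds still short of full separation. The forecaster judged the fragmentation modestly endothermic, and it concluded that the transition state should sit near the middle of the path.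

Now to the calculation: what follows is electronic energy at ωB97X-D/def2-TZVP on geometries from B3LYP-D3(BJ)/def2-SVP in the gas phase wherever nothing else is named, with each barrier counted from the reactant at its lowest located minimum. The path has a single stage, and its saddle point carries a single imaginary frequency of 218i cm-1. For the energy needed to reach that point, the calculation gives a barrier in electronic energy above the reactant at its lowest located minimum at ωB97X-D/def2-TZVP//B3LYP-D3(BJ)/def2-SVP in the gas phase that comes to 31.2 kcal/mol. The blind forecast of 28.0 kcal/mol for the barrier in electronic energy above the reactant at its lowest located minimum at ωB97X-D/def2-TZVP//B3LYP-D3(BJ)/def2-SVP in the gas phase lies 3.2 kcal/mol under the calculated value.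

Take the carbon-oxygen bond of the ring next: the optimised structures have O3-C5 measuring 1.39 Å at the reactant end of the path and O3-C5 measuring 2.16 Å at the transition state. The forecast of 1.95 Å for O3-C5 is 0.21 Å shorter than the calculated value. The carbon-carbon bond to C5 comes next, with C5-C6 measuring 1.56 Å at the reactant end of the path and C5-C6 measuring 2.07 Å at the transition state. The forecast of 1.75 Å for C5-C6 is 0.32 Å shorter than the calculated value. In the motion across the saddle point, O3-C5 makes up 32% of the stretching of the two breaking bonds in the imaginary mode, and C5-C6 makes up 68% of the stretching of the two breaking bonds in the imaginary mode.

Lengths are one measure; electrons are another. Here the bond orders are of Wiberg's kind, in the IAO basis and the charges are IAO charges, at B3LYP-D3(BJ)/def2-SVP. The two breaking bonds appear as O3-C5 with a bond order of 0.19 at the transition state and C5-C6 with a bond order of 0.35. Around the remaining ring atoms we find O3-C9 with a bond order of 1.63, C6-C8 with a bond order of 1.39 and C8-C9 with a bond order of 1.20. The departing carbon carries a charge of 0.47 e on C5 at the reactant end of the path and a charge of 0.29 e on C5 at the transition state. Its neighbour in the ring carries a charge of 0.30 e on C6 at the reactant end of the path and a charge of 0.42 e on C6 at the transition state.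

How far along is the step at the saddle point? O3-C5 has made 81% of its change in bond order, and C5-C6 has made 59% of its change in bond order. On average the two breaking bonds stand at 70% of their change in bond order. The blind forecast that the transition state would be central does not hold: this is a late transition state.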